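The bond changes of this gold step are read from its drawing, `[Au+:5]<-1(<-[P:2](c2ccccc2)(C)C)<-[C:1](c2c(c(cc(OC)c2)C2SC(N(N=2)C(=O)C2CCCCC2)(C)C)[NH2:4])#[C:3]1C>>[Au:5](<-[P:2](C)(C)c1ccccc1)[C:1]1=[C:3]([NH2+:4]c2c(C3SC(N(C(=O)C4CCCCC4)N=3)(C)C)cc(cc12)OC)C`. By the drawing, C3-N4 forms, and Au5-C3 breaks. What happens here is the closure of a five-membered ring by a neighbouring heteroatom on a gold-bound alkyne. An arrow marks a ligand atom that lends electrons to the metal, and neighbouring carbons with arrows are held side-on as one unit. At the start Au5 holds dimethylphenylphosphine. The alkyne C1-C3 bears an aryl ring on C1 and a methyl group on C3, and that aryl ring carries the amine N4, a methoxy group and a thiadiazoline ring with a cyclohexanecarbonyl group on nitrogen. The geometries and energies stem from OrbMol v2, a neural network potential. The complex carries a single positive charge in all, and the counterion was left out.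

The forecaster was given the drawing, the kind of step, the method and a note on the starting form, and no number. The forecaster took C3, the alkyne end bearing the methyl group, as the more electrophilic carbon of an unevenly held alkyne (probably a mistake, as the amino-substituted ring should favour positive charge at C1), with N4 attacking C3 while the gold slipped onto C1 to become a simple vinyl gold. It judged the closure strained, as the alkyne had to bend toward the nitrogen and the amine had to twist out of conjugation with the arene, and it therefore looked for a moderate barrier rather than a tiny one. The methoxy group, para to the carbon bearing N4, seemed to help a little, while the phosphine, a fairly strong donor but a small one, tempered the activation slightly without any steric penalty. For the end it weighed an indole-type ammonium whose new ring it mistook for aromatic (N4 has no lone pair left to make it so), a strong sigma bond from carbon to gold and a hydrogen bond from the new nitrogen-hydrogen unit to the imine nitrogen of the thiadiazoline against the lost amine conjugation and the charge localised on nitrogen, and it settled on moderate exothermicity. It placed the saddle point fairly early to middling, with the gold already well slipped by then.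

OrbMol v2 imitates ωB97M-V/def2-TZVPD; a small network taught at this level on like steps corrected its electronic energies. Zero-point energy is left out of the electronic energies. Gas-phase electronic energy is meant, measured from the starting form, where nothing else is named. The step has a 9.3 kcal/mol barrier in electronic energy. The barrier belongs to one starting conformer. The guess for the barrier in electronic energy, 13.0 kcal/mol, ended up 3.7 kcal/mol too high. The end lies 14.6 kcal/mol below the start in electronic energy. For the end minus the start in electronic energy the guess was -9.0 kcal/mol, 5.6 kcal/mol too high. That leaves 23.9 kcal/mol in electronic energy for the reverse step. The same step carries an activation barrier of 10.1 kcal/mol in free energy (298 K, one atmosphere, low modes after Grimme). The thermal terms stem from the potential without the correction. The free energy of the step at 298 K comes to -10.4 kcal/mol. Just this one step of the cycle was calculated. C1-C3 passes from 1.23 Å through 1.25 Å in the transition structure to 1.33 Å. The angle Au5-C1-C3 moves from 72° through 103° in the transition structure to 127°. Au5-C1 is 2.12 Å at the saddle, against 2.32 Å in the first minimum and 2.07 Å in the second minimum. Au5-P2 is 2.30 Å in the first minimum, 2.30 Å at the saddle and 2.31 Å in the second minimum. C3-N4 is 2.36 Å at the saddle point and 1.51 Å in the second minimum. The guess of 2.02 Å for C3-N4 at the saddle point was 0.34 Å too short. In the first minimum Au5-C3 is 2.28 Å, at the transition state 2.68 Å, in the second minimum 3.06 Å. The guess of 2.70 Å for Au5-C3 in the transition state ended up 0.02 Å too long.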